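The reactant end of the path holds the two molecules on the left of this scheme, and their bonds still stand as drawn there: `CC/[CH:3]=[N+:4](/C)[CH2-:5].COC[N:9]=[CH2:7]>>CC[C@H:3]1[N:4](C)[CH2:5][N:9](COC)[CH2:7]1`. The step drawn here, read from left to right, is a 1,3-dipolar cycloaddition of an azomethine ylide to an imine. In the dipole `[CH2-:5]/[N+:4](C)=[CH:3]\CC`, C3 carries the ethyl group and is drawn double-bonded to N4. N4 bears a methyl group and the formal positive charge, and C5 is a methylene end with the formal negative charge, bonded to N4. C3 and C5 are thus the two ends of the dipole, and N4 is its middle atom. In the imine `[CH2:7]=[N:9]COC`, C7 is a methylene end, double-bonded to N9, and N9 carries the methoxymethyl group.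

Two bonds form: C3-C7, a new carbon-carbon bond, and C5-N9, a new carbon-nitrogen bond. C3-N4 drops to a single bond, and C7-N9 drops to a single bond. The product `CC[C@@H:3]1[CH2:7][N:9](COC)[CH2:5][N:4]1C` holds a ring of five atoms: C3, N4, C5, N9 and C7. In that ring N4 is neutral, with bonds to C3, C5 and its methyl carbon, and C3 is a stereocentre that bears the ethyl group. The transition state in the calculation is exo: the methoxymethyl group on N9 points away from N4, the dipole's middle atom.

What follows is electronic energy at B3LYP-D3(BJ)/def2-SVP in the gas phase, with each barrier counted from the complex of the two partners, wherever nothing else is named. The charges are IAO charges and the bond orders are of Wiberg's kind, in the IAO basis. The path has a single stage.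

Where on this path does the transition state lie? The transition state comes at 29% of the stretch of the path in which the bonds change. Attention goes there to the atom pairs of the two new bonds, C3 with C7 and C5 with N9: at 29% of the stretch of the path in which the bonds change, the electronic energy at B3LYP-D3(BJ)/def2-SVP in the gas phase is 1.9 kcal/mol above the complex of the two partners, with C3-C7 at 2.24 Å (bond order 0.34), C5-N9 at 2.57 Å (0.20).

How high is the barrier? The climb comes out as a 1.9 kcal/mol barrier in electronic energy above the complex of the two partners at B3LYP-D3(BJ)/def2-SVP in the gas phase. Beside it stands a 3.0 kcal/mol barrier in electronic energy above the complex of the two partners at ωB97M-V/def2-TZVP//B3LYP-D3(BJ)/def2-SVP in the gas phase.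

How far have the forming bonds come in bond order at the transition state? At the transition state the two forming bonds stand, on average, at 23% of their change in bond order; under 40% counts as early and over 60% as late, so it is early; the per cent of the stretch measures something else, the place on the way.

Past the saddle point, the bonds to read are again C3-C7 and C5-N9: at 77% of the stretch of the path in which the bonds change, the electronic energy at B3LYP-D3(BJ)/def2-SVP in the gas phase is 21.8 kcal/mol below the complex of the two partners, with C3-C7 at 1.64 Å (bond order 0.91), C5-N9 at 1.99 Å (0.69). The point at 77% of that stretch is not the path's end: its energy stands 31.7 kcal/mol above the minimum at the product end of the path. The step has a reaction energy that comes to -53.5 kcal/mol in electronic energy between the minima at the two ends of the path at B3LYP-D3(BJ)/def2-SVP in the gas phase.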